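What the forecaster had in this case was a drawing and a short list: the two molecules, the bonds that change, and the level and medium of the calculation, with none of the calculation's numbers. The reaction as drawn is `FC(F)[CH2:5][OH:7].FC(F)(F)[C:8](c1ccc(Br)cc1)=[O:6]>>FC(F)[CH:5]=[O:7].FC(F)(F)[C@H:8](c1ccc(Br)cc1)[OH:6]`. As drawn, from left to right, this step is an uncatalysed transfer of two hydrogens from an alcohol to a carbonyl group. Partner A is `[OH:7][CH2:5]C(F)F`, which bears H7, C5, O7 and H5, and partner B is `[O:6]=[C:8](c1ccc(Br)cc1)C(F)(F)F`, which bears O6 and C8. In partner A, C5 bears O7, H5 and a difluoromethyl group, and O7 bears H7. In partner B, C8 is double-bonded to O6 and bears a trifluoromethyl group and a para-bromophenyl ring. The bonds H5-C8 and H7-O6 form; H5-C5 and O7-H7 break. On the product side of the drawing, C8-O6 drops to a single bond and C5-O7 rises to a double bond.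

The forecaster reasoned that the hydride from C5 and the proton from O7 should move in one coupled event, since a bare hydride or a bare alkoxide would be too high in energy. The forecaster judged that the trifluoromethyl group and the para-bromophenyl ring should make C8 a good hydride acceptor. It reasoned that the difluoromethyl group next to C5 should make that carbon a poor hydride donor. The forecaster expected the two effects to pull in opposite directions, with the activation of the acceptor weighing somewhat heavier. It argued that a transfer with neither metal nor acid should remain intrinsically costly, since the hydride would have to bridge two carbons during the proton shift. The forecaster concluded that this cost should decide the barrier. The forecaster expected a central transition state, with the hydride midway between the two carbons. It reasoned that the proton transfer between the two oxygens should be somewhat more advanced than the hydride transfer. The forecaster expected the forming bond H7-O6 to be short. The breaking bond H5-C5 should be clearly stretched but not yet long, in the forecaster's view.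

The energies can now be taken up. What follows is electronic energy at ωB97X-D/def2-SVP on geometries from B3LYP-D3(BJ)/def2-SVP in the gas phase, with each barrier counted from the separated molecules, wherever nothing else is named. The climb to the saddle point comes out as a barrier of 22.4 kcal/mol at B3LYP-D3(BJ)/def2-SVP in the gas phase, in electronic energy, above the separated molecules. Beside it stands a barrier of 25.9 kcal/mol at ωB97X-D/def2-SVP//B3LYP-D3(BJ)/def2-SVP in the gas phase, in electronic energy, above the separated molecules. The blind forecast of 37.0 kcal/mol for the barrier in electronic energy above the separated molecules at ωB97X-D/def2-SVP//B3LYP-D3(BJ)/def2-SVP in the gas phase turned out 11.1 kcal/mol too high. The overall step comes with a reaction energy of 5.4 kcal/mol at ωB97X-D/def2-SVP//B3LYP-D3(BJ)/def2-SVP in the gas phase, in electronic energy, between the separate, relaxed molecules of the two sides.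

The next question is what the climb is made of. The 55.0 kcal/mol of electronic energy to distort partner A, the 15.8 kcal/mol of electronic energy to distort partner B and the electronic interaction energy of -48.4 kcal/mol between them add up to the barrier of 22.4 kcal/mol in electronic energy above the separated molecules at B3LYP-D3(BJ)/def2-SVP in the gas phase. Among the frontier orbitals, the calculation places the HOMO of partner A at -7.9 eV at B3LYP-D3(BJ)/def2-SVP along with the LUMO of partner B at -2.7 eV at B3LYP-D3(BJ)/def2-SVP. The gap from the HOMO of partner B to the LUMO of partner A at B3LYP-D3(BJ)/def2-SVP, 8.8 eV, is larger than the gap from the HOMO of partner A to the LUMO of partner B at B3LYP-D3(BJ)/def2-SVP, 5.3 eV.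

Geometry comes next, beginning with the proton: the path offers an H7-O6 distance of 0.97 Å at the product end of the path and an H7-O6 distance of 1.15 Å at the transition state. The forecast of 1.22 Å for H7-O6 turned out 0.07 Å too long, which counts as a hit. On the carbon side, the optimised structures have an H5-C5 distance of 1.11 Å at the reactant end of the path and an H5-C5 distance of 1.33 Å at the transition state. The forecast of 1.36 Å for H5-C5 turned out 0.03 Å too long, which counts as a hit. The remaining two bonds of the saddle point appear as an H5-C8 distance of 1.36 Å and an O7-H7 distance of 1.24 Å.

How far the bonds have come is the last matter to examine. The bond orders are of Wiberg's kind, in the IAO basis, at B3LYP-D3(BJ)/def2-SVP. Of the two bonds to hydrogen that form, the bond order of H5-C8 at the transition state, 0.44, and that of H7-O6, 0.48, are about the same. Of the two that break, the bond order of O7-H7 at the transition state, 0.39, is smaller than that of H5-C5, 0.47. The carbon-oxygen bonds of the two partners carry C5-O7 with a bond order of 1.35 at the transition state and C8-O6 with a bond order of 1.27. At the transition state, H7-O6 and O7-H7 are about equally far along. H5-C5 and H5-C8 are about equally far along at the transition state. Along the path H7-O6 and H5-C8 change together. The path has a single stage. The four forming and breaking bonds have made 52% of their change in bond order on average at the transition state. The blind forecast that the transition state would be central holds: the saddle point is central.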